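Take the bonds that have to be made and broken in this reaction: `CCC/[CH:6]=[CH:1]/[CH:8]=[CH:10]\[CH:5]=[CH:7]/[CH:11]=[CH2:2]>>CCC[C@@H:6]1[CH2:2]\[CH:11]=[CH:7]/[CH:5]=[CH:10]\[CH:8]=[CH:1]/1`. One new bond closes, C2-C6, and it joins the two ends of the run of eight carbons. Does anything get cut apart? In the drawing, nothing does; what changes elsewhere is the pattern of double bonds. So walk along the chain from C6 to C2 with me. C1-C6 drops to a single bond. C8-C1 rises to a double bond. C10-C8 drops to a single bond. C5-C10 rises to a double bond. C7-C5 drops to a single bond. C11-C7 rises to a double bond. C2-C11 drops to a single bond. Count them and you find four double bonds drawn on the left and three on the right. The product is a ring of eight carbons. The propyl group stays on C6, and C6 is now a ring atom bonded to C1 and C2.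

The step drawn here, read from left to right, is an 8 pi electrocyclic ring closure of an octatetraene. The barrier is counted from the lowest conformer of the tetraene; the reactant end of the computed path is a coiled form of the chain that lies above that conformer, so a height counted from that end is smaller and is not the barrier of the reaction.

What does that leave open for you? How high is the saddle point? From which structure do you count its height? What happens to that height when the energy method changes and the geometry stays? And where does the step end?

You need the terms of the count in front of you: the level is ωB97M-V/def2-TZVP//B3LYP-D3(BJ)/def2-SVP in the gas phase, the energies are given in electronic energy and a barrier is counted from the reactant at its lowest located minimum, unless something else is named. How high, then? The ring closure has a barrier that comes to 16.6 kcal/mol in electronic energy above the reactant at its lowest located minimum at ωB97M-V/def2-TZVP//B3LYP-D3(BJ)/def2-SVP in the gas phase.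

Now the starting point. This chain offers you two candidates for the zero, the conformer we just met and the coiled form. Count from the coiled form, and the same saddle point carries a barrier that comes to 5.8 kcal/mol in electronic energy above the minimum at the reactant end of the path at ωB97M-V/def2-TZVP//B3LYP-D3(BJ)/def2-SVP in the gas phase.

Next comes the level of theory. Hold every structure still and change the energy method alone: what do you get? Keeping the structures of the saddle point and of the minima on both sides as B3LYP-D3(BJ)/def2-SVP gave them, the barrier in electronic energy above the reactant at its lowest located minimum in the gas phase is 12.8 kcal/mol at B3LYP-D3(BJ)/def2-SVP, 12.3 kcal/mol at B3LYP-D3(BJ)/6-31G(d), 16.2 kcal/mol at M06-2X/def2-TZVP, 13.1 kcal/mol at PBE0-D3(BJ)/def2-TZVP and 16.6 kcal/mol at ωB97M-V/def2-TZVP. Take the shifts one at a time, each against the level that produced the structures. Going from B3LYP-D3(BJ)/def2-SVP to B3LYP-D3(BJ)/6-31G(d)//B3LYP-D3(BJ)/def2-SVP, in electronic energy in the gas phase, moves the barrier, counted from the reactant at its lowest located minimum, by 0.5 kcal/mol: the two values count as about the same. Next, going from B3LYP-D3(BJ)/def2-SVP to M06-2X/def2-TZVP//B3LYP-D3(BJ)/def2-SVP, in electronic energy in the gas phase, raises the barrier, counted from the reactant at its lowest located minimum, by 3.4 kcal/mol. And going from B3LYP-D3(BJ)/def2-SVP to PBE0-D3(BJ)/def2-TZVP//B3LYP-D3(BJ)/def2-SVP, in electronic energy in the gas phase, moves the barrier, counted from the reactant at its lowest located minimum, by 0.3 kcal/mol: the two values count as about the same.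

Where does the step lead you, finally? The closure shows a -19.0 kcal/mol reaction energy in electronic energy between the minima at the two ends of the path at B3LYP-D3(BJ)/def2-SVP in the gas phase. The step has a -23.4 kcal/mol reaction energy in electronic energy between the minima at the two ends of the path at ωB97M-V/def2-TZVP//B3LYP-D3(BJ)/def2-SVP in the gas phase.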